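Bonds to make in `C[Si](C)(C)[CH:6]=[N+:5]=[N-:4].CC(=O)[C:8]#[CH:3]>>CC(=O)[C:8]1=[CH:3][C@H:6]([Si](C)(C)C)[N:5]=[N:4]1`: C6-C3 and N4-C8. C6-N5 drops to a single bond, and C3-C8 goes from a triple bond to a double bond. On the left, C6 carries one hydrogen and the trimethylsilyl group, while N5 is drawn with a positive charge and N4 with a negative one. C3 is the alkyne end with its hydrogen, and C8 carries the acetyl group. The product ring holds C8, C3, C6, N5 and N4, five atoms in all. The step drawn here, read from left to right, is a 1,3-dipolar cycloaddition of a diazo compound to an alkyne.

The saddle point and the minima on both sides were optimised at B3LYP-D3(BJ)/def2-SVP, and every other level is a single point on those geometries. What does each of the other levels do to the barrier, and in which direction? How high is the barrier at each level? And what reaction energy goes with each?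

The level is B3LYP-D3(BJ)/def2-SVP in the gas phase and the energies are given in electronic energy, unless something else is named; a barrier is counted from the separated molecules.

Shifts come up now, one level at a time. Staying on the same basis set, going from B3LYP-D3(BJ)/def2-SVP to B3LYP/def2-SVP//B3LYP-D3(BJ)/def2-SVP, in electronic energy in the gas phase, raises the barrier, counted from the separated molecules, by 8.5 kcal/mol. On that basis set again, going from B3LYP-D3(BJ)/def2-SVP to PBE0-D3(BJ)/def2-SVP//B3LYP-D3(BJ)/def2-SVP, in electronic energy in the gas phase, moves the barrier, counted from the separated molecules, by 1.0 kcal/mol, which counts as about the same. One more level on it remains, and here going from B3LYP-D3(BJ)/def2-SVP to ωB97X-D/def2-SVP//B3LYP-D3(BJ)/def2-SVP, in electronic energy in the gas phase, raises the barrier, counted from the separated molecules, by 4.0 kcal/mol. For a different functional on a different basis set, going from B3LYP-D3(BJ)/def2-SVP to M06-2X/6-31G(d)//B3LYP-D3(BJ)/def2-SVP, in electronic energy in the gas phase, raises the barrier, counted from the separated molecules, by 3.1 kcal/mol. With that functional on the remaining basis set, going from B3LYP-D3(BJ)/def2-SVP to M06-2X/6-311+G(d,p)//B3LYP-D3(BJ)/def2-SVP, in electronic energy in the gas phase, raises the barrier, counted from the separated molecules, by 4.6 kcal/mol.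

Now the barriers, in the same order, opening with the geometry's own level. The saddle point stands at a 5.2 kcal/mol barrier in electronic energy above the separated molecules at B3LYP-D3(BJ)/def2-SVP in the gas phase. The single point on that structure gives a 13.7 kcal/mol barrier in electronic energy above the separated molecules at B3LYP/def2-SVP//B3LYP-D3(BJ)/def2-SVP in the gas phase. Next comes a 4.2 kcal/mol barrier in electronic energy above the separated molecules at PBE0-D3(BJ)/def2-SVP//B3LYP-D3(BJ)/def2-SVP in the gas phase. The third single point yields a 9.2 kcal/mol barrier in electronic energy above the separated molecules at ωB97X-D/def2-SVP//B3LYP-D3(BJ)/def2-SVP in the gas phase. The fourth yields an 8.3 kcal/mol barrier in electronic energy above the separated molecules at M06-2X/6-31G(d)//B3LYP-D3(BJ)/def2-SVP in the gas phase. The fifth gives a 9.8 kcal/mol barrier in electronic energy above the separated molecules at M06-2X/6-311+G(d,p)//B3LYP-D3(BJ)/def2-SVP in the gas phase.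

Now the two ends of the path, product against reactants, again in that order. The calculation arrives at a reaction energy of -61.7 kcal/mol in electronic energy between the separate, relaxed molecules of the two sides at B3LYP-D3(BJ)/def2-SVP in the gas phase. The first single point has a reaction energy of -53.7 kcal/mol in electronic energy between the separate, relaxed molecules of the two sides at B3LYP/def2-SVP//B3LYP-D3(BJ)/def2-SVP in the gas phase. Next comes a reaction energy of -71.3 kcal/mol in electronic energy between the separate, relaxed molecules of the two sides at PBE0-D3(BJ)/def2-SVP//B3LYP-D3(BJ)/def2-SVP in the gas phase. The third single point yields a reaction energy of -67.4 kcal/mol in electronic energy between the separate, relaxed molecules of the two sides at ωB97X-D/def2-SVP//B3LYP-D3(BJ)/def2-SVP in the gas phase. The fourth yields a reaction energy of -66.4 kcal/mol in electronic energy between the separate, relaxed molecules of the two sides at M06-2X/6-31G(d)//B3LYP-D3(BJ)/def2-SVP in the gas phase. The fifth gives a reaction energy of -61.1 kcal/mol in electronic energy between the separate, relaxed molecules of the two sides at M06-2X/6-311+G(d,p)//B3LYP-D3(BJ)/def2-SVP in the gas phase.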